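`C/[CH:6]=[C:5](\C)[N:7]=[C:2]=[CH:4]O`

Let us start with the ring of atoms in which the bonds change: C6, C5, N7, C2 and C4. At the saddle point these five reacting atoms form the ring. We write the open chain on the board, `C/[CH:6]=[C:5](\C)[N:7]=[C:2]=[CH:4]O`. C6 carries a methyl group and is drawn double-bonded to C5, which carries the other methyl group. C5 is joined to N7, then comes C2, then C4 with its hydroxyl group. The two ends of this chain are C6 and C4.

Now the product, `C[CH:6]1[CH:4](O)[C-:2]=[N+:7]=[C:5]1C`. C4-C6 is the new bond, the only one that forms, and no bond breaks. C4-C2 drops to a single bond, and C5-C6 drops to a single bond too. C5-N7 rises to a double bond. The drawing puts a negative formal charge on C2 and a positive one on N7.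

Before any energy goes on the board we fix our convention: unless something else is named, an energy here is an electronic energy at B3LYP-D3(BJ)/def2-SVP in the gas phase, and a barrier is counted from the minimum at the reactant end of the path. The saddle point and the minima on both sides of it were optimised at that level, and the other levels are single points on those structures.

What is open? How high is the barrier of this ring closure? What does the dispersion term do to it? What does going to the other level do to it?

We take the shifts before the barriers. On the dispersion term the calculation says that at B3LYP-D3(BJ)/def2-SVP, in electronic energy, the D3(BJ) dispersion term lowers the barrier, counted from the minimum at the reactant end of the path, by 2.4 kcal/mol. Then the step to the other level: in electronic energy in the gas phase, the change from B3LYP-D3(BJ)/def2-SVP to M06-2X/def2-TZVP//B3LYP-D3(BJ)/def2-SVP raises the barrier, counted from the minimum at the reactant end of the path, by 4.3 kcal/mol.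

Now the barriers themselves, in the same order of levels: keeping the structures of the saddle point and of the minima on both sides as B3LYP-D3(BJ)/def2-SVP gave them, the barrier in electronic energy above the minimum at the reactant end of the path in the gas phase is 45.2 kcal/mol at B3LYP-D3(BJ)/def2-SVP, 47.6 kcal/mol at B3LYP/def2-SVP and 49.5 kcal/mol at M06-2X/def2-TZVP.

The reaction energies get their own corner of the board. At the geometry's own level we have a reaction energy of 35.8 kcal/mol in electronic energy between the minima at the two ends of the path at B3LYP-D3(BJ)/def2-SVP in the gas phase. With the dispersion term left out we write a reaction energy of 38.1 kcal/mol in electronic energy between the minima at the two ends of the path at B3LYP/def2-SVP//B3LYP-D3(BJ)/def2-SVP in the gas phase. The third entry is a reaction energy of 35.3 kcal/mol in electronic energy between the minima at the two ends of the path at M06-2X/def2-TZVP//B3LYP-D3(BJ)/def2-SVP in the gas phase.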